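`C[C:2](=[O:8])[CH:4]=[C:6]=[O:3].Brc1ccc([C:1]#[CH:7])cc1>>C[c:2]1[o:8][cH:7][c:1](-c2ccc(Br)cc2)[c:6](=[O:3])[cH:4]1`

`C[C:2](=[O:8])[CH:4]=[C:6]=[O:3].C[Si](C)(C)[C:1]#[CH:7]>>C[Si](C)(C)[c:1]1[c:6](=[O:3])[cH:4][c:2](C)[o:8][cH:7]1`

As drawn, from left to right, either reaction is a [4+2] cycloaddition of an alpha-oxoketene with an alkyne to a 4H-pyran-4-one.

The single change between the two structures is the group on C1: the 4-bromophenyl member has a 4-bromophenyl ring there, and the trimethylsilyl member has a trimethylsilyl group. That group sits directly on a reacting atom. C1 is one end of a new bond. The group's own atoms take no part in the bond changes as drawn.

The other partner is the same molecule in both members, the alpha-oxoketene. Its ketone carbon C2 carries a methyl group and is double-bonded to O8. C2 is joined through the CH carbon C4 to the ketene carbon C6, which bears O3. The alkyne partner is a terminal one: C1 is triple-bonded to C7, and C7 carries a hydrogen.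

In both members, two new bonds form, O8-C7 and C6-C1, and no bond breaks as drawn. The existing bonds are redrawn instead. C2-C4 rises to a double bond, O8-C2 drops to a single bond, and C4-C6 drops to a single bond. C7-C1 goes from triple to double.

Each product has a six-membered ring holding one oxygen atom and a ketone carbonyl. In that ring, O8 links C2 and C7, C6 bears O3, the methyl group stays on C2, and the changed group stays on C1, next to C6.

Gaps of 1.0 kcal/mol or less are left uncalled; both members' barriers are counted from the separated molecules; both kinds of energy are asked on one set of geometries, optimised at B3LYP-D3(BJ)/def2-SVP, with the harmonic frequencies from there; the level B3LYP-D3(BJ)/def2-SVP and the gas phase hold for every barrier here; a free energy here means 298.15 K and an ideal gas at 1 atm for every molecule; from two separated molecules a barrier in free energy also counts the free motion that is lost when the two move as one at the saddle point, which the electronic energy leaves out.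

In electronic energy, the 4-bromophenyl member has a barrier of 16.9 kcal/mol and the trimethylsilyl member one of 11.6 kcal/mol: the two lie 5.3 kcal/mol apart, and the trimethylsilyl member has the lower barrier.

The 4-bromophenyl member's barrier stands at 29.9 kcal/mol and the trimethylsilyl member's at 24.9 kcal/mol in free energy; between the two lies a gap of 5.0 kcal/mol, the trimethylsilyl member being the lower.

With the change of the kind of energy the 4-bromophenyl member's barrier moves by +13.0 kcal/mol and the trimethylsilyl member's by +13.3 kcal/mol; taken as the trimethylsilyl member's barrier less the 4-bromophenyl member's, the gap is -5.3 kcal/mol in electronic energy and -5.0 kcal/mol in free energy, a move of 0.3 kcal/mol.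

Among 299 counted pairs that 216 reactions of the class form, the sizes of the moves have these medians: 12.7 kcal/mol for a barrier, 0.5 kcal/mol for a gap; for eight of ten gaps the move is 0.8 kcal/mol or less; of the 196 pairs whose gap is called in electronic energy, the order is kept in free energy by 170, turned round by none and too close to call for 26; the count holds this pair too.

Should a further pair of this class come up, the gap in electronic energy stands for the gap in free energy, give or take 0.8 kcal/mol in eight cases of ten; a barrier by itself moves by 12.7 kcal/mol in the median, at least twice as far as a gap (0.5 kcal/mol); how true the harmonic treatment is lies outside these numbers.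

Here the gap moves by 0.3 kcal/mol and so lies within the 0.8 kcal/mol that eight of ten keep; the order of the two holds, with the trimethylsilyl member the lower in electronic energy as in free energy.

How often such an estimate holds was counted on some computed cases of the class; for further cases it may hold less often.

The electronic barriers are better taken from ωB97M-V/def2-TZVP, which on the same geometries gives 25.0 kcal/mol for the 4-bromophenyl member and 20.0 kcal/mol for the trimethylsilyl member.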